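`C1CCC([c:8]2[n:3][n:1][cH:7][n:10][n:4]2)C1.C[C:5]#[CH:9]`

Groups at the reacting atoms first: on the azine ring, C8 carries a cyclopentyl group and C7 a hydrogen; on the alkyne, C5 carries a methyl group and C9 a hydrogen. The step as drawn: `C1CCC([c:8]2[n:3][n:1][cH:7][n:10][n:4]2)C1.C[C:5]#[CH:9]>>C[C:5]1=[CH:9][C@@H:7]2[N:1]=[N:3][C@@:8]1(C1CCCC1)[N:4]=[N:10]2`. The step drawn here, read from left to right, is a Diels-Alder reaction of an azine with an alkyne.

Left side, two molecules. The azine `[cH:7]1[n:1][n:3][c:8](C2CCCC2)[n:4][n:10]1` is a tetrazine, a six-membered ring of four nitrogens and two carbons, with C7 and C8 opposite each other, N1 and N3 along one edge, and N10 and N4 along the other. The alkyne `[CH:9]#[C:5]C` is propyne, with its triple bond between C9 and C5. Right side, one molecule: `C[C:5]1=[CH:9][C@H:7]2[N:10]=[N:4][C@:8]1(C1CCCC1)[N:3]=[N:1]2` is a bicycle with C7 and C8 as bridgeheads and three two-atom bridges between them, made up of N1 and N3, N10 and N4, and C9 and C5.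

Two bonds form, both new links between the two molecules. C7-C9 joins the two hydrogen-bearing carbons. C8-C5 joins the cyclopentyl-bearing carbon to the methyl-bearing one. No pair of bonded atoms comes fully apart. Within the old ring, C7-N1, C7-N10, N3-C8 and N4-C8 each drop to a single bond, while N1-N3 and N10-N4 each rise to a double bond. C9-C5 is triple on the left and double on the right.

A reaction energy here is the product side's energy less the reactant side's, taken between the separate, relaxed molecules of the two sides; geometries, harmonic frequencies and energies are all computed at B3LYP-D3(BJ)/def2-SVP in the gas phase; throughout this class two molecules become one. For this step the calculation gives a reaction energy of -39.4 kcal/mol in electronic energy and of -35.7 kcal/mol with zero-point energy: its correction is +3.7 kcal/mol. Every vibration keeps some energy even at absolute zero, its zero-point energy, and the correction is the change of that energy; two molecules end as one, so free motion has turned into further vibrations, and the product side holds more zero-point energy. Across all classes, over 30,156 computed steps in which two molecules become one (none larger than 28 non-hydrogen atoms), the median of the corrections is +4.5 kcal/mol and four in five fall between +3.4 kcal/mol and +5.6 kcal/mol; for a step whose class is not counted, that gives the rule by the count of molecules: electronic reaction energy plus 4.5 kcal/mol, margin 1.1 kcal/mol. That count is mostly of cycloadditions, though, and a whole class of any kind can lie outside its margin. In this one class 182 steps are counted: median correction +3.5 kcal/mol, four fifths of them between +3.0 kcal/mol and +3.9 kcal/mol; this step lies inside that range. To estimate the reaction energy with zero-point energy of a further step of this class, add 3.5 kcal/mol to its electronic reaction energy and allow a margin of 0.5 kcal/mol, that range's farthest reach from its median, which covers at least four in five of the counted steps; neither margin says how accurate a reaction energy is at this level: each measures the spread of the correction. For this step the count of molecules alone leads to -34.9 kcal/mol, the calculation to -35.7 kcal/mol: a gap of 0.8 kcal/mol, inside the count's margin of 1.1 kcal/mol. By the class's rule the estimate is -39.4 kcal/mol plus 3.5 kcal/mol, or -35.9 kcal/mol: a gap of 0.2 kcal/mol to the computed -35.7 kcal/mol, inside that rule's margin of 0.5 kcal/mol; on this step the class's rule is the closer of the two.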